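Note to self, start at the sulfur of the left-hand molecule: an isopropyl group on one side, a benzene ring with an ester group para to the sulfur on the other, and one oxygen: `COC(=O)c1ccc([S@@:4](=[O:9])[C@@H:7](C)[CH3:3])cc1>>COC(=O)c1ccc([S:4][OH:9])cc1.C[CH:7]=[CH2:3]`.

As drawn, from left to right, this step is a sulfoxide syn elimination.

The left side is one molecule, `COC(=O)c1ccc([S@@](=O)C(C)C)cc1`, a methyl benzoate with the sulfinyl group at its para position. S4 carries O9 through a bond drawn double, and S4 is drawn with a defined configuration. C7 is the isopropyl carbon attached to S4. It holds one hydrogen and two methyl groups, and of those methyl groups the labelled one is C3. H3 is one of the three hydrogens on C3. Read along the bonds of this molecule, the reacting atoms form one unbroken chain: O9, S4, C7, C3, H3.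

The right side is two molecules. The first, `COC(=O)c1ccc([S:4][OH:9])cc1`, is an aryl sulfenic acid: O9 is drawn with a single bond to S4 and carries the former H3, and the configuration mark at S4 has no counterpart here. The second, `[CH2:3]=[CH:7]C`, is propene, with C7 and C3 as its alkene carbons and the unlabelled methyl group on C7.

New on the product side is H3-O9. Gone are H3-C3 and C7-S4. C3-C7 rises to a double bond. No formal charge is drawn on either side.

A single level serves throughout, B3LYP-D3(BJ)/def2-SVP in the gas phase, for geometries and harmonic frequencies too; in this class one molecule becomes two; the two reaction energies told here are taken between the separate, relaxed molecules of the two sides, as the product side's energy less the reactant side's. For this step the calculation gives a reaction energy of 12.7 kcal/mol in electronic energy and of 10.0 kcal/mol with zero-point energy: its correction is -2.7 kcal/mol. Every vibration keeps some energy even at absolute zero, its zero-point energy; one molecule ends as two, so some vibrations have turned into free motion, and the product side holds less zero-point energy. Class aside, over 8,144 computed steps in which one molecule becomes two, none larger than 24 non-hydrogen atoms, the middle one of the corrections is -3.8 kcal/mol; four in five stay between -5.0 kcal/mol and -2.4 kcal/mol; where no class is known, take 3.8 kcal/mol off the electronic reaction energy and keep a margin of 1.4 kcal/mol. Narrowed to this class (93 counted steps) the median correction is -2.9 kcal/mol and four in five fall between -3.2 kcal/mol and -2.5 kcal/mol; this step lies inside that range. The finer rule puts the reaction energy with zero-point energy of a further step of the class at its electronic reaction energy less 2.9 kcal/mol, margin 0.4 kcal/mol, that range's farthest reach from its median; what the margin covers is the correction's spread, not the error of a reaction energy. Here the rule by the count of molecules yields 8.9 kcal/mol and the calculation 10.0 kcal/mol: a gap of 1.1 kcal/mol, inside that rule's margin of 1.4 kcal/mol. The class's rule, worked likewise: 12.7 kcal/mol less 2.9 kcal/mol gives 9.8 kcal/mol, 0.2 kcal/mol from the computed 10.0 kcal/mol, inside the class's margin of 0.4 kcal/mol; of the two the class's rule lands nearer.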